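What can be read off the drawing before anything is computed? The step as drawn is `FC(F)(F)[C:2](=[NH:7])[O:3][CH2:1]/[CH:4]=[CH:8]/c1ccco1>>FC(F)(F)[C:2]([NH:7][C@@H:8](c1ccco1)[CH:4]=[CH2:1])=[O:3]`. C2 carries the trifluoromethyl group and is joined to both N7 and O3. C1 is a methylene between O3 and the alkene carbon C4, and C8, the other end of that alkene, bears the furyl ring. As drawn, from left to right, this step is a [3,3]-sigmatropic rearrangement of an allylic imidate to an amide (the Overman type).

Which bonds have to change? N7-C8 forms and O3-C1 breaks. C2-O3 rises to a double bond and N7-C2 drops to a single bond. C1-C4 rises to a double bond and C4-C8 drops to a single bond. At the transition state the reacting atoms form a ring of six atoms, a chair.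

What should those groups do to the climb? The forecaster reasoned that the trifluoromethyl group would leave C2 very poor in electrons and would strengthen the drive to turn the carbon-nitrogen double bond into a carbonyl. It also expected that group to stabilise partial negative charge on the nitrogen-carbonyl fragment. The furyl ring was expected to stabilise the partial positive charge building on the allyl fragment as O3-C1 stretches. Both effects should bring the barrier below that of an unactivated imidate. The forecaster expected a downhill step because an amide carbonyl replaces the imidate. The lost conjugation of the alkene with the furyl ring was expected to cost a part of that.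

A height means nothing until its terms are fixed. Unless something else is named, an energy here is an electronic energy at ωB97M-V/def2-TZVP on geometries from B3LYP-D3(BJ)/def2-SVP in the gas phase, and a barrier is counted from the reactant at its lowest located minimum. The climb to the saddle point comes out as a barrier of 37.3 kcal/mol in electronic energy above the reactant at its lowest located minimum at ωB97M-V/def2-TZVP//B3LYP-D3(BJ)/def2-SVP in the gas phase. On that height, the blind forecast of 25.0 kcal/mol for the barrier in electronic energy above the reactant at its lowest located minimum at ωB97M-V/def2-TZVP//B3LYP-D3(BJ)/def2-SVP in the gas phase lies 12.3 kcal/mol under the calculated value. The two sides of the step are separated by a -11.6 kcal/mol reaction energy in electronic energy between the separate, relaxed molecules of the two sides at ωB97M-V/def2-TZVP//B3LYP-D3(BJ)/def2-SVP in the gas phase. The blind forecast of -14.0 kcal/mol for the reaction energy in electronic energy between the separate, relaxed molecules of the two sides at ωB97M-V/def2-TZVP//B3LYP-D3(BJ)/def2-SVP in the gas phase lies 2.4 kcal/mol under the calculated value.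

But where exactly does the count start? The path offers a starting point of its own, with a barrier of 35.9 kcal/mol in electronic energy above the minimum at the reactant end of the path at ωB97M-V/def2-TZVP//B3LYP-D3(BJ)/def2-SVP in the gas phase.

Does the height depend on the method as well? With the saddle point and the minima on both sides kept as optimised at B3LYP-D3(BJ)/def2-SVP, the barrier in electronic energy above the reactant at its lowest located minimum in the gas phase comes to 31.6 kcal/mol at B3LYP-D3(BJ)/def2-SVP, 36.7 kcal/mol at PBE0-D3(BJ)/def2-SVP, 35.6 kcal/mol at ωB97X-D/6-311+G(d,p), 39.5 kcal/mol at ωB97X-D/def2-SVP and 37.3 kcal/mol at ωB97M-V/def2-TZVP. How large is each shift against the level that made the geometries? In electronic energy in the gas phase, the change from B3LYP-D3(BJ)/def2-SVP to PBE0-D3(BJ)/def2-SVP//B3LYP-D3(BJ)/def2-SVP raises the barrier, counted from the reactant at its lowest located minimum, by 5.1 kcal/mol. Next, in electronic energy in the gas phase, the change from B3LYP-D3(BJ)/def2-SVP to ωB97X-D/6-311+G(d,p)//B3LYP-D3(BJ)/def2-SVP raises the barrier, counted from the reactant at its lowest located minimum, by 4.0 kcal/mol. Then, in electronic energy in the gas phase, the change from B3LYP-D3(BJ)/def2-SVP to ωB97X-D/def2-SVP//B3LYP-D3(BJ)/def2-SVP raises the barrier, counted from the reactant at its lowest located minimum, by 7.9 kcal/mol.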